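`C[BH-:7](C)/[O+:5]=[CH:8]/C`

Which bonds change in this step, and how far does its barrier depend on the calculation behind it?

The bond to be made is H7-C8 and the bond to be broken is B7-H7, and both stand in the reaction as drawn: `C[BH-:7](C)/[O+:5]=[CH:8]/C>>C[B:7](C)[O:5][CH2:8]C`. The step drawn here, read from left to right, is a hydride shift from boron to carbon in the Lewis adduct of a borane and a carbonyl compound.

Take the left side atom by atom. The reactant is a single molecule, the adduct of dimethylborane and acetaldehyde, with B7 bonded to O5. B7 bears four groups as drawn: two methyl groups, the hydrogen H7 and the oxygen O5. It carries a formal negative charge. O5 is bonded to B7 and doubly bonded to C8, and it carries a formal positive charge. The two charges cancel, and the adduct as a whole is neutral. C8 is the carbonyl carbon of the acetaldehyde part, and beside its double bond to O5 it bears one methyl group and one hydrogen of its own. H7 starts on B7 and ends on C8, two atoms that are both bonded to O5 and drawn with no bond to each other. One bond forms and one breaks, and C8-O5 drops to a single bond. B7-O5 is drawn as a single bond on both sides. The methyl groups stay where they are drawn. The product is an ethoxy group on boron: C8 now bears the former H7, a second hydrogen, its methyl group and O5, and B7 bears three groups, its two methyl groups and O5, with no formal charge left on B7 or O5.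

Gas phase, electronic energies, barriers from the reactant at its lowest located minimum; the geometries come from B3LYP-D3(BJ)/def2-SVP. From B3LYP-D3(BJ)/def2-SVP to B3LYP-D3(BJ)/def2-TZVP this step's barrier goes from 12.8 kcal/mol to 12.1 kcal/mol: by -0.7 kcal/mol. Of its class 120 steps are computed alike: for them that move has a median of -0.8 kcal/mol, and eight of ten lie between -1.4 kcal/mol and -0.3 kcal/mol: this step lies inside that span. Add the class's median to a barrier at B3LYP-D3(BJ)/def2-SVP: in eight of ten or more of these steps the sum lay within 0.6 kcal/mol of the barrier at B3LYP-D3(BJ)/def2-TZVP; on a next step of the class allow for as much. For this step the sum is 12.0 kcal/mol and the barrier at B3LYP-D3(BJ)/def2-TZVP 12.1 kcal/mol: 0.1 kcal/mol apart, within the allowance; taken as it is, the barrier at B3LYP-D3(BJ)/def2-SVP misses that at B3LYP-D3(BJ)/def2-TZVP by 0.7 kcal/mol; this step is one of the 120 steps counted.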